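Here is the step I have to run: `c1csc([C:8]#[N+:5][O-:2])c1.C/[CH:7]=[CH:6]/C(F)(F)F>>C[C@@H:7]1[O:2][N:5]=[C:8](c2cccs2)[C@H:6]1C(F)(F)F`.

Two bonds have to be made: C8-C6 and O2-C7. As drawn, no bond breaks outright. C6-C7 drops to a single bond. C8-N5 is drawn triple on the left and double on the right. I walk around the product ring to check it: O2, N5, C8, C6, C7, and back to O2. That is a ring of five atoms. The thiophene ring stays on C8, the trifluoromethyl group stands on C6, and the methyl group stands on C7. The oxygen and the nitrogen stay bonded to each other, and the formal charges drawn on them on the left are gone on the right.

As drawn, from left to right, this step is a 1,3-dipolar cycloaddition of a nitrile oxide to an alkene.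

At the transition state the reacting atoms form a ring of five atoms. How high does that saddle point lie above the two separated molecules? Does one number answer this? What happens to the number if I keep the structures and change the method? What happens if I put a continuum around the molecules? And where does the step end?

I need one convention before I quote anything. Unless the sentence names something else, read every energy as electronic energy at ωB97M-V/def2-TZVP on geometries from B3LYP-D3(BJ)/def2-SVP in the gas phase and every barrier as measured from the separated molecules.

The calculation gives the step a barrier that comes to 12.4 kcal/mol in electronic energy above the separated molecules at ωB97M-V/def2-TZVP//B3LYP-D3(BJ)/def2-SVP in the gas phase.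

Now I freeze the structures and change only the method. In the calculation, on the geometries optimised at B3LYP-D3(BJ)/def2-SVP, the saddle point's and those of the minima on both sides, the barrier in electronic energy above the separated molecules in the gas phase comes to 7.9 kcal/mol at B3LYP-D3(BJ)/def2-SVP, 11.8 kcal/mol at B3LYP-D3(BJ)/def2-TZVP, 16.4 kcal/mol at M06-2X/def2-TZVP, 8.5 kcal/mol at PBE0-D3(BJ)/def2-SVP and 12.4 kcal/mol at ωB97M-V/def2-TZVP. That makes five numbers for one saddle point.

I take the shifts one at a time, each against the method of the geometry. I start by changing the basis set alone: from B3LYP-D3(BJ)/def2-SVP to B3LYP-D3(BJ)/def2-TZVP//B3LYP-D3(BJ)/def2-SVP the barrier, counted from the separated molecules, rises by 3.9 kcal/mol; both barriers are in electronic energy in the gas phase. Next I change the functional and the basis set: from B3LYP-D3(BJ)/def2-SVP to M06-2X/def2-TZVP//B3LYP-D3(BJ)/def2-SVP the barrier, counted from the separated molecules, rises by 8.5 kcal/mol; both barriers are in electronic energy in the gas phase. Then I keep the basis set and change the functional: from B3LYP-D3(BJ)/def2-SVP to PBE0-D3(BJ)/def2-SVP//B3LYP-D3(BJ)/def2-SVP the barrier, counted from the separated molecules, moves by 0.6 kcal/mol: the two values count as about the same; both barriers are in electronic energy in the gas phase.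

The medium comes last. I try one continuum: going from the gas phase to a conductor-like polarizable continuum model of acetonitrile at B3LYP-D3(BJ)/def2-SVP, in electronic energy, raises the barrier, counted from the separated molecules, by 1.9 kcal/mol. I repeat the test: going from the gas phase to the SMD (solvation model based on density) continuum model of acetonitrile at B3LYP-D3(BJ)/def2-SVP, in electronic energy, raises the barrier, counted from the separated molecules, by 1.9 kcal/mol. I swap the solvent as well: going from the gas phase to the SMD (solvation model based on density) continuum model of toluene at B3LYP-D3(BJ)/def2-SVP, in electronic energy, raises the barrier, counted from the separated molecules, by 1.9 kcal/mol.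

That leaves the far end of the path, the closed ring with C8 and N5 joined by a double bond.

The path ends with a reaction energy of -36.7 kcal/mol in electronic energy between the minima at the two ends of the path at B3LYP-D3(BJ)/def2-SVP in the gas phase.

The step closes with a reaction energy of -45.3 kcal/mol in electronic energy between the minima at the two ends of the path at ωB97M-V/def2-TZVP//B3LYP-D3(BJ)/def2-SVP in the gas phase.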